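`N[N:4](N)[C:7](=[O:6])[CH:2]=[CH2:3]`

Four atoms make up the ring in which the bonds change at the saddle point: N4, C7, C2 and C3. In the reactant `N[N:4](N)[C:7](=[O:6])[CH:2]=[CH2:3]` the nitrogen N4, which carries two amino groups, is bonded to the carbonyl carbon C7. C7 holds the oxygen O6 and is joined to C2, and C2 is doubly bonded to the terminal methylene carbon C3. In the product `N[N:4](N)[CH2:3][CH:2]=[C:7]=[O:6]` the same nitrogen sits on C3. The N4-C3 bond forms and the N4-C7 bond breaks. The C2-C3 bond drops to a single bond, and the C7-C2 bond rises to a double bond, so that C2, C7 and O6 stand in a row linked by two double bonds. The whole change is `N[N:4](N)[C:7](=[O:6])[CH:2]=[CH2:3]>>N[N:4](N)[CH2:3][CH:2]=[C:7]=[O:6]`, a shift of the nitrogen from one end of a three-carbon chain to the other.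

How high is the barrier of such a shift, and how much does the number move when the level of theory is changed? An answer needs a convention: the level is B3LYP-D3(BJ)/def2-SVP in the gas phase and the energies are given in electronic energy, unless something else is named; a barrier is counted from the minimum at the reactant end of the path. For the climb to the saddle point the calculation gives a barrier of 56.1 kcal/mol in electronic energy above the minimum at the reactant end of the path at B3LYP-D3(BJ)/def2-SVP in the gas phase. For the step as a whole it gives a reaction energy of 20.6 kcal/mol in electronic energy between the minima at the two ends of the path at B3LYP-D3(BJ)/def2-SVP in the gas phase.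

The other levels are single points on the same set of optimised structures. The same functional and basis set come next, now lacking the dispersion term, and the calculation gives a barrier of 57.0 kcal/mol in electronic energy above the minimum at the reactant end of the path at B3LYP/def2-SVP//B3LYP-D3(BJ)/def2-SVP in the gas phase. Against the level of the geometries, going from B3LYP-D3(BJ)/def2-SVP to B3LYP/def2-SVP//B3LYP-D3(BJ)/def2-SVP, in electronic energy in the gas phase, moves the barrier, counted from the minimum at the reactant end of the path, by 0.9 kcal/mol, which counts as about the same. The reaction energy comes out as a reaction energy of 20.6 kcal/mol in electronic energy between the minima at the two ends of the path at B3LYP/def2-SVP//B3LYP-D3(BJ)/def2-SVP in the gas phase.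

What does another functional with another basis set give? The calculation yields a barrier of 56.9 kcal/mol in electronic energy above the minimum at the reactant end of the path at M06-2X/def2-TZVP//B3LYP-D3(BJ)/def2-SVP in the gas phase, and going from B3LYP-D3(BJ)/def2-SVP to M06-2X/def2-TZVP//B3LYP-D3(BJ)/def2-SVP, in electronic energy in the gas phase, moves the barrier, counted from the minimum at the reactant end of the path, by 0.7 kcal/mol, which counts as about the same. Between the two minima it gives a reaction energy of 16.5 kcal/mol in electronic energy between the minima at the two ends of the path at M06-2X/def2-TZVP//B3LYP-D3(BJ)/def2-SVP in the gas phase.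

The third functional uses that same basis set. Here the calculation gives a reaction energy of 16.8 kcal/mol in electronic energy between the minima at the two ends of the path at ωB97M-V/def2-TZVP//B3LYP-D3(BJ)/def2-SVP in the gas phase. The climb comes out as a barrier of 55.6 kcal/mol in electronic energy above the minimum at the reactant end of the path at ωB97M-V/def2-TZVP//B3LYP-D3(BJ)/def2-SVP in the gas phase, and going from B3LYP-D3(BJ)/def2-SVP to ωB97M-V/def2-TZVP//B3LYP-D3(BJ)/def2-SVP, in electronic energy in the gas phase, moves the barrier, counted from the minimum at the reactant end of the path, by 0.5 kcal/mol, which counts as about the same.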